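Look at the reaction as drawn: `[n:9]1cn(/N=C/c2ccco2)c(c2c1n(nc2)Cc1ccccc1)=O.[CH2:6](C=C)[Br:4]>>[CH2:6]([n+:9]1cn(/N=C/c2ccco2)c(=O)c2cnn(Cc3ccccc3)c12)C=C.[Br-:4]`. Take N9 in the substrate, a ring nitrogen of the six-membered ring that carries no substituent. One neighbour is the ring-fusion carbon, which also bears the benzyl-substituted nitrogen of the five-membered ring. The other neighbour is a ring carbon with one hydrogen, and beyond it stands the nitrogen that carries the imine with its furan ring. That nitrogen is also bonded to the carbonyl carbon. Now the allyl bromide: C6 is a methylene carbon with Br4 on it and a vinyl group beside it. Compare the two sides. On the right, C6 is bonded to N9, the ring carries a formal positive charge at N9, and bromide stands apart with a negative charge. So N9-C6 forms and C6-Br4 breaks. In kind, the step is a substitution of halide by a pyridine-type ring nitrogen.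

What do you ask next? How long are these two bonds at the saddle point? Take the breaking bond: the calculation gives C6-Br4 measuring 1.96 Å at the reactant end and C6-Br4 measuring 2.62 Å at the transition state. For the forming bond it has N9-C6 of length 1.89 Å at the transition state and N9-C6 measuring 1.48 Å at the path's product end. Here, charges and Wiberg bond orders were computed with GFN2-xTB. How far has each bond changed? The optimised structure has N9-C6 with a bond order of 0.40 at the saddle point and C6-Br4 with a bond order of 0.40. Which partner gives electrons? The substrate has given up charge at the transition state, and the allyl bromide has taken up charge at the saddle point.

Now, how high is this step? Both energies and geometries were taken from OrbMol v2, a neural network potential. The zero is the isolated molecules, in gas-phase free energy (Grimme's treatment of low modes, 298 K, 1 atm), unless said otherwise. For this step the calculation shows a barrier of 45.5 kcal/mol. The barrier comes from one initial conformer. The potential mimics ωB97M-V with def2-TZVPD.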